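How high is the barrier here? We turn to the drawing.

`[CoH:5]<-1(<-[CH2:2]=[CH:4]1Cc1c(n2cc(nc2nc1OC)C(=O)c1ccccc1)CC)(<-[C-]#[O+])(<-[C-]#[O+])<-[C-:1]#[O+]>>[Co:5]([CH2:2][CH2:4]Cc1c(CC)n2c(nc(c2)C(=O)c2ccccc2)nc1OC)(<-[C-:1]#[O+])(<-[C-]#[O+])<-[C-]#[O+]`

The step is a hydride shift from cobalt to the inner carbon of a bound alkene. The ligands on Co5 at the start include three carbon monoxide ligands. Co5 also holds H5, and C2 and C4 form the terminal alkene, held side-on. A methylene group links C4 to a fused heteroaromatic ring system carrying benzoyl, methoxy and ethyl groups. On Co5, C1 starts opposite H5, and at the end it stands beside H5. C4-H5 forms while Co5-H5 and Co5-C4 turn into an agostic contact. At the start the alkene lies across the line from Co5 to H5, and at the transition state it is still partly turned. Energies and coordinates were computed with OrbMol v2, which is a neural network potential; OrbMol v2 was fitted to ωB97M-V/def2-TZVPD, and a small network trained at this level on like steps corrected geometries and energies alike. The complex was computed as a singlet throughout. One arrangement of the ligands was computed. No other reactive group of the molecule was tried.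

The forecaster had the drawing, the kind of step, the method and a note on the starting form, and no number. The forecaster judged the large fused heteroaromatic group on C4 a mild presence at the metal, and it reasoned that the remote benzoyl, methoxy and ethyl groups would matter little. It expected the main cost to lie in turning the alkene into the plane of the Co5-H5 bond, which weakens back-donation from the metal before H5 moves. It therefore expected a moderate barrier rather than the very small one of a hydride already aligned with its alkene. It reasoned that hydrogen migration from a late metal runs early to central through a compact agostic-like arrangement, with the bond from Co5 to H5 only a little stretched and the new bond from C4 to H5 still long at the saddle point. It judged the end form an unsaturated alkyl, probably eased by a weak agostic contact. It reasoned that the new carbon-hydrogen and metal-carbon bonds would outweigh the lost metal-hydrogen bond and the lost hold on the alkene, and that the unsaturation would limit the gain to a modest exothermicity.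

Gas-phase electronic energy is meant, counted from the starting minimum. We read a climb of 6.7 kcal/mol to the saddle point. The barrier is that of a single starting conformer. For the barrier the guess came to 9.0 kcal/mol, 2.3 kcal/mol too high. The second minimum sits 2.1 kcal/mol below the first, and it carries a barrier of 8.8 kcal/mol for the way back. For the end minus the start the forecast came to -6.0 kcal/mol, 3.9 kcal/mol too low. The electronic energies include no zero-point energy, while a hydrogen moves in this step.

Now we follow the moving hydrogen. C4-H5 is 1.69 Å in the transition structure and 1.18 Å after the step. On C4-H5 at the transition state the forecaster said 1.70 Å, which is 0.01 Å too long. Co5-H5 is 1.49 Å at the transition state, against 1.47 Å before the step and 1.72 Å after the step. On Co5-H5 at the transition state the forecaster offered 1.53 Å, which is 0.04 Å too long. Before the step Co5-C4 is 2.10 Å, at the saddle point 2.15 Å, after the step 2.21 Å. At the transition state C4-C2 comes to 1.40 Å; it is 1.39 Å before the step and 1.50 Å after the step. At the saddle point Co5-C2 is 2.07 Å, after the step 1.97 Å. Co5-C1 moves from 1.82 Å before the step to 1.79 Å at the saddle and to 1.77 Å after the step. The angle Co5-H5-C4 is 84° in the transition state. At the transition state the angle C2-Co5-H5 comes to 88°. Though it is not drawn, at the end H5 and C4 are still held by Co5, an agostic contact. The calculation did not choose which carbon ends on cobalt; the drawing set it.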